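What can be trusted before any calculation? Only the drawing. The reaction as drawn is `CC(=O)/[CH:8]=[N+:7](/C)[O-:1].c1ccc(C[C:3]#[CH:4])nc1>>CC(=O)[C@H:8]1[N:7](C)[O:1][C:3](Cc2ccccn2)=[CH:4]1`.

C8 carries an acetyl group and one hydrogen, N7 carries a methyl group and a formal positive charge, and O1 bears a formal negative charge. C4 is the terminal alkyne carbon with its hydrogen, and C3 carries a methylene group bound to a pyridine ring at the carbon next to the ring nitrogen.

As drawn, from left to right, this step is a 1,3-dipolar cycloaddition of a nitrone to an alkyne.

Which bonds must change? C8-C4 forms and O1-C3 forms, so a ring of five atoms closes. C8-N7 drops to a single bond, and C4-C3 goes from triple to double.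

What should such a step cost? One would expect the acetyl group to draw electron density from the nitrone and to lower its empty frontier orbital. The forecaster reasoned that the alkyl-substituted alkyne would be a mild donor. The forecaster judged the pairing reasonable but not strongly matched. It reasoned that the linear alkyne would need distortion to reach bonding distance. And what should it release? The forecaster reasoned that trading two pi systems for two strong single bonds would make the step clearly exothermic. It expected some offset from lost conjugation between the acetyl group and the former nitrone. It expected a further offset from the weak nitrogen-oxygen bond in the ring.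

Before any number, what exactly is being quoted? The setting, unless another is named: electronic energy, ωB97M-V/def2-TZVP//B3LYP-D3(BJ)/def2-SVP, the gas phase, with a barrier measured from the separated molecules.

The calculation places the saddle point at a barrier of 10.8 kcal/mol in electronic energy above the separated molecules at ωB97M-V/def2-TZVP//B3LYP-D3(BJ)/def2-SVP in the gas phase.

The blind forecast of 17.0 kcal/mol for the barrier in electronic energy above the separated molecules at ωB97M-V/def2-TZVP//B3LYP-D3(BJ)/def2-SVP in the gas phase proved 6.2 kcal/mol too high.

In that transition state the acetyl carbonyl group is s-trans to the reacting C8-N7 double bond, and the reacting atoms form a ring of five atoms.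

Is that one number the whole answer? Take the zero-point energy, which brings a barrier of 11.8 kcal/mol in electronic energy with zero-point energy above the separated molecules at ωB97M-V/def2-TZVP//B3LYP-D3(BJ)/def2-SVP in the gas phase.

Enthalpy is the next question, and here the answer is a barrier of 11.4 kcal/mol in enthalpy above the separated molecules at ωB97M-V/def2-TZVP//B3LYP-D3(BJ)/def2-SVP in the gas phase.

What does free energy do? The harmonic treatment yields a barrier of 24.6 kcal/mol in free energy (harmonic, 1 atm) above the separated molecules at ωB97M-V/def2-TZVP//B3LYP-D3(BJ)/def2-SVP in the gas phase.

The treatment of low modes after Grimme gives each vibration an entropy between that of a harmonic oscillator and that of a free rotor, closer to the rotor the softer the vibration, while zero-point energy and enthalpy stay harmonic. With it the step has a barrier of 25.7 kcal/mol in free energy (low modes after Grimme, 1 atm) above the separated molecules at ωB97M-V/def2-TZVP//B3LYP-D3(BJ)/def2-SVP in the gas phase. On the molar scale that becomes a barrier of 23.8 kcal/mol in free energy (low modes after Grimme, 1 M) above the separated molecules at ωB97M-V/def2-TZVP//B3LYP-D3(BJ)/def2-SVP in the gas phase.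

What do other levels say about the same structures? On the geometries optimised at B3LYP-D3(BJ)/def2-SVP, the saddle point's and those of the minima on both sides, the barrier in electronic energy above the separated molecules in the gas phase comes to 7.0 kcal/mol at B3LYP-D3(BJ)/def2-SVP, 10.0 kcal/mol at PBE0-D3(BJ)/def2-TZVP, 11.9 kcal/mol at ωB97X-D/6-311+G(d,p) and 10.8 kcal/mol at ωB97M-V/def2-TZVP.

And a surrounding medium? At B3LYP-D3(BJ)/def2-SVP, in electronic energy, the SMD (solvation model based on density) continuum model of acetonitrile in place of the gas phase raises the barrier, counted from the separated molecules, by 3.7 kcal/mol. At B3LYP-D3(BJ)/def2-SVP, in electronic energy, the SMD (solvation model based on density) continuum model of toluene in place of the gas phase raises the barrier, counted from the separated molecules, by 2.7 kcal/mol.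

Where does the step lead? The path has a reaction energy that comes to -45.4 kcal/mol in electronic energy between the minima at the two ends of the path at ωB97M-V/def2-TZVP//B3LYP-D3(BJ)/def2-SVP in the gas phase. The blind forecast of -33.0 kcal/mol for the reaction energy in electronic energy between the separate, relaxed molecules of the two sides at ωB97M-V/def2-TZVP//B3LYP-D3(BJ)/def2-SVP in the gas phase proved 18.5 kcal/mol too high.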